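`[CH:5]#[N+:7][O-:4].Fc1ccc([C:3](c2ccccc2)=[S:1])cc1`

The ring in which the bonds change holds five atoms, C3, S1, C5, N7 and O4, and the reaction as drawn is `[CH:5]#[N+:7][O-:4].Fc1ccc([C:3](c2ccccc2)=[S:1])cc1>>Fc1ccc([C@@:3]2(c3ccccc3)[O:4][N:7]=[CH:5][S:1]2)cc1`. The step drawn here, read from left to right, is a 1,3-dipolar cycloaddition of a nitrile oxide to a thiocarbonyl group. Partner A is `[CH:5]#[N+:7][O-:4]`, which bears O4, C5 and N7, and partner B is `Fc1ccc([C:3](=[S:1])c2ccccc2)cc1`, which bears S1 and C3. Two bonds form, C5-S1 and O4-C3, and they close the ring. In the drawing, S1-C3 drops to a single bond and C5-N7 goes from a triple to a double bond, while N7 and O4 stay joined. C3 carries a phenyl ring and a fluorine-bearing phenyl ring, and C5 carries one hydrogen atom. Several questions are open. Do the two new bonds grow at one pace, or does one of them run ahead? Where between reactants and product does the transition state lie? Which partner hands electrons to the other, and what does it cost to bend each partner into shape?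

The geometry comes in first. The optimised transition state, with a single imaginary frequency of 317i cm-1, has C5-S1 at 2.33 Å and O4-C3 at 2.66 Å at the transition state. For comparison, the product has C5-S1 measuring 1.76 Å at the product end of the path and O4-C3 measuring 1.43 Å. Bond orders are Wiberg bond orders in the IAO basis and charges are IAO charges, at B3LYP-D3(BJ)/def2-SVP. On the question of pace, the bond order of O4-C3 at the transition state, 0.13, is smaller than that of C5-S1, 0.35, and C5-S1 is further along than O4-C3 at the transition state. In terms of progress, C5-S1 has made 32% of its change in bond order at the transition state, and O4-C3 has made 14% of its change in bond order. On average the two forming bonds stand at 23% of their change in bond order, and the transition state is early. For the bonds already present, the transition state has a C5-N7 bond order of 2.14 at the transition state, an S1-C3 bond order of 1.51 and an N7-O4 bond order of 1.43. Of the stretching of the two forming bonds in the imaginary mode, C5-S1 makes up 82%. Along the path O4-C3 lags behind C5-S1, and along the path the bonds change in one stage.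

Electrons move between the partners as well: partner B has given up 0.07 e of charge at the transition state, and partner A has taken up 0.07 e of charge at the transition state. The frontier orbitals of the separated partners bear on the same question. For the energy figures from here on, unless something else is named, barriers are counted from the separated molecules and given in electronic energy, in the gas phase, at ωB97M-V/def2-TZVP//B3LYP-D3(BJ)/def2-SVP. Of the two pairings of frontier orbitals, the gap from the HOMO of partner A to the LUMO of partner B at B3LYP-D3(BJ)/def2-SVP, 4.9 eV, is smaller than the gap from the HOMO of partner B to the LUMO of partner A at B3LYP-D3(BJ)/def2-SVP, 6.2 eV. Bending each partner into shape comes next, and the electronic distortion energy of partner A at B3LYP-D3(BJ)/def2-SVP in the gas phase, 12.9 kcal/mol, is larger than that of partner B, 0.9 kcal/mol. The two bent partners then meet with an electronic interaction energy of -12.0 kcal/mol between the two distorted partners at the transition state at B3LYP-D3(BJ)/def2-SVP in the gas phase. How high, then, is the step, and where does it end? The calculation gives a barrier of 7.5 kcal/mol above the separated molecules, in electronic energy at ωB97M-V/def2-TZVP//B3LYP-D3(BJ)/def2-SVP in the gas phase. The step ends with a -41.6 kcal/mol reaction energy between the separate, relaxed molecules of the two sides, in electronic energy at ωB97M-V/def2-TZVP//B3LYP-D3(BJ)/def2-SVP in the gas phase.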